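`N#CC[N:6]=[N+:9]=[N-:3].CC/[CH:1]=[CH:2]/C=O>>CC[C@@H:1]1[N:6](CC#N)[N:9]=[N:3][C@H:2]1C=O`

`C[N:6]=[N+:9]=[N-:3].CC/[CH:1]=[CH:2]/C=O>>CC[C@H:1]1[N:6](C)[N:9]=[N:3][C@@H:2]1C=O`

The pair shown is made of two reactions of a single class: from left to right as drawn, a 1,3-dipolar cycloaddition of an azide to an alkene each time.

The single change: N6 carries a cyanomethyl group in the cyanomethyl member and a methyl group in the methyl member. Each left-hand side holds two separate molecules: the azide, with the chain N6, N9, N3, and the alkene, an aldehyde with an ethyl group on C1 and the carbonyl group on C2. Each right-hand side holds one molecule, with a ring of five atoms: N6, N9, N3, C2, C1. For both members, two bonds form, N6-C1 and N3-C2. The C1-C2 double bond drops to a single bond, and N6-N9 drops to a single bond. The formal plus on N9 and the formal minus on N3 are gone on the right-hand side, where the molecule is drawn with no charges. Now the changed group. On both sides it sits directly on N6, an atom whose bonds change, and on the right-hand side it stands outside the ring. In the cyanomethyl member its attached carbon is a methylene carrying the cyano group, whose carbon stands two bonds from N6. In the methyl member that attached carbon carries only hydrogens.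

The structures of reactants and products were optimised once, at B3LYP-D3(BJ)/def2-SVP, and their harmonic frequencies come from that level too; for both members the reaction energy is taken between the separate, relaxed molecules of the two sides, right-hand side less left-hand side; reaction energies are ranked with their signs, the more negative being the lower, and not ranked at 1.0 kcal/mol or less apart; neither the level nor the medium changes: each number is a reaction energy at B3LYP-D3(BJ)/def2-SVP in the gas phase; in the free energies the temperature is 298.15 K and each molecule is an ideal gas at 1 atm; both reactions join two molecules into one; the entropy lost with the free motion of two molecules enters only the free energy, with a plus sign.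

The reaction energies in electronic energy are -26.7 kcal/mol (the cyanomethyl member) and -24.9 kcal/mol (the methyl member), so that the cyanomethyl member lies 1.8 kcal/mol lower.

The cyanomethyl member's reaction energy in free energy amounts to -9.5 kcal/mol, the methyl member's to -7.9 kcal/mol: the cyanomethyl member is lower in reaction energy by 1.6 kcal/mol.

On paper, the methyl member's reaction forwards and the cyanomethyl member's backwards add up to an exchange, whose energy is the methyl member's reaction energy less the cyanomethyl member's.

Between electronic energy and free energy the shifts in reaction energy are +17.2 kcal/mol for the cyanomethyl member, +17.0 kcal/mol for the methyl member; the difference was +1.8 kcal/mol and becomes +1.6 kcal/mol: a change of 0.2 kcal/mol.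

Within the class (490 counted pairs from 505 reactions), a reaction energy shifts by 17.6 kcal/mol in the median, a difference by 0.4 kcal/mol (sizes only); eight in ten differences change by 0.7 kcal/mol at most; a lower member is named in electronic energy in 350 pairs; in free energy that member stays lower in 320, gives way in 1, and the call is too close in 29; this pair was itself counted.

If a further pair from the class is to be judged, the difference in electronic energy is kept as the estimate in free energy, with 0.7 kcal/mol either way covering eight cases out of ten; the ranking is kept in 320 of 350 ranked pairs; the 0.4 kcal/mol of a difference compares with 17.6 kcal/mol for a reaction energy on its own: at least double; the accuracy of the harmonic treatment is not what these counts test.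

This pair's own difference changes by 0.2 kcal/mol between the two settings, within the rule's 0.7 kcal/mol; the ranking is the same both times: the cyanomethyl member lies lower in electronic energy and in free energy.

How often such an estimate holds was counted on some computed cases of the class; for further cases it may hold less often.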